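Look first at what sits on the reacting atoms in `C[N:8]=[N+:9]=[N-:1].C[C:4]#[C:6]c1c(F)c(F)c(F)c(F)c1F>>C[n:8]1[n:9][n:1][c:6](-c2c(F)c(F)c(F)c(F)c2F)[c:4]1C`. On the left, N8 carries a methyl group and is joined to N9, and N9 is joined to the end atom N1. In the alkyne, C4 carries a methyl group and C6 carries a pentafluorophenyl ring. As drawn, from left to right, this step is a 1,3-dipolar cycloaddition of an azide to an alkyne. The bond N8-C4 forms, the bond N1-C6 forms, and a ring of five atoms closes.

What would you expect from the structures alone? The forecaster reasoned that both linear partners would have to distort. It expected the fluorinated ring to pull the barrier down relative to a plain alkyne. The internal, disubstituted alkyne was thought to nudge the barrier up slightly. And the energy released? The forecaster reasoned that two pi bonds would become two sigma bonds and that an aromatic ring would be gained. It expected an internal alkyne to give slightly less than a terminal one. It also expected the lost conjugation between ring and alkyne to be partly recovered in the product.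

Now for the numbers: here the level is ωB97M-V/def2-TZVP//B3LYP-D3(BJ)/def2-SVP in the gas phase, energies are told in electronic energy and a barrier is measured from the complex of the two partners, save where something else is named. The saddle point stands at a barrier that comes to 25.4 kcal/mol in electronic energy above the complex of the two partners at ωB97M-V/def2-TZVP//B3LYP-D3(BJ)/def2-SVP in the gas phase. As for the height of that climb, the blind forecast of 26.0 kcal/mol for the barrier in electronic energy above the complex of the two partners at ωB97M-V/def2-TZVP//B3LYP-D3(BJ)/def2-SVP in the gas phase came out 0.6 kcal/mol too high, which counts as a hit.

What does zero-point energy do? The calculation arrives at a barrier that comes to 25.4 kcal/mol in electronic energy with zero-point energy above the complex of the two partners at ωB97M-V/def2-TZVP//B3LYP-D3(BJ)/def2-SVP in the gas phase. The enthalpy of activation is the heat content of the saddle point minus that of the starting complex, with the vibrational, rotational and translational terms included beside the electronic energy. For that kind of energy you find a barrier that comes to 24.4 kcal/mol in enthalpy above the complex of the two partners at ωB97M-V/def2-TZVP//B3LYP-D3(BJ)/def2-SVP in the gas phase.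

Turn to free energy, and you meet a barrier that comes to 28.4 kcal/mol in free energy (harmonic, 1 atm) above the complex of the two partners at ωB97M-V/def2-TZVP//B3LYP-D3(BJ)/def2-SVP in the gas phase. At B3LYP-D3(BJ)/def2-SVP in the gas phase, free energy (harmonic, 1 atm) in place of electronic energy raises the barrier, counted from the complex of the two partners, by 3.0 kcal/mol. What of the low modes? Their treatment yields a barrier that comes to 27.1 kcal/mol in free energy (low modes after Grimme, 1 atm) above the complex of the two partners at ωB97M-V/def2-TZVP//B3LYP-D3(BJ)/def2-SVP in the gas phase. And the standard state? Change it, and the harmonic free energy stands at a barrier that comes to 28.4 kcal/mol in free energy (harmonic, 1 M) above the complex of the two partners at ωB97M-V/def2-TZVP//B3LYP-D3(BJ)/def2-SVP in the gas phase. With the low modes treated, the calculation reaches a barrier that comes to 27.1 kcal/mol in free energy (low modes after Grimme, 1 M) above the complex of the two partners at ωB97M-V/def2-TZVP//B3LYP-D3(BJ)/def2-SVP in the gas phase.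

Where does the step lead? The path shows a reaction energy of -65.9 kcal/mol in electronic energy between the minima at the two ends of the path at B3LYP-D3(BJ)/def2-SVP in the gas phase. It also shows a reaction energy of -69.6 kcal/mol in electronic energy between the minima at the two ends of the path at ωB97M-V/def2-TZVP//B3LYP-D3(BJ)/def2-SVP in the gas phase. The blind forecast of -60.0 kcal/mol for the reaction energy in electronic energy between the minima at the two ends of the path at ωB97M-V/def2-TZVP//B3LYP-D3(BJ)/def2-SVP in the gas phase came out 9.6 kcal/mol too high.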